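`CO[C@H:9]1[CH2:4][N:8](C)[C:1]1=O`

What has to happen at the bonds C9-C1, C4-N8, C9-C4 and N8-C1 in `CO[C@H:9]1[CH2:4][N:8](C)[C:1]1=O>>CO[CH:9]=[CH2:4].C[N:8]=[C:1]=O`?

As drawn, from left to right, this step is a [2+2] cycloreversion of a beta-lactam to an alkene and an isocyanate.

The bonds C9-C1 and C4-N8 break, and the reactant comes apart into two molecules. C9-C4 rises to a double bond, and N8-C1 rises to a double bond; no bond joins a new pair of atoms. The reactant `CO[C@H:9]1[CH2:4][N:8](C)[C:1]1=O` is the beta-lactam, with a four-membered ring. In it, C9 carries a methoxy group and one hydrogen and is a stereocentre, C4 carries two hydrogens, N8 carries a methyl group, and C1 is the carbonyl carbon. One product, `CO[CH:9]=[CH2:4]`, is the alkene, with the methoxy group on C9 and a methylene end at C4; the stereocentre at C9 is gone. The other product, `C[N:8]=[C:1]=O`, is the isocyanate, with the methyl group on N8 and C1 double-bonded to both N8 and the oxygen.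

One set of geometries, optimised at B3LYP-D3(BJ)/def2-SVP, serves both levels; the comparison is of electronic energies in the gas phase; by reaction energy is meant the difference between the separate, relaxed molecules of the two sides. This step's reaction energy reads 9.2 kcal/mol at M06-2X/def2-TZVP and 12.0 kcal/mol at ωB97M-V/def2-TZVP: the reaction energy shifts by +2.8 kcal/mol. For this class (46 counted steps), shifts run from +1.6 kcal/mol to +3.2 kcal/mol in eight cases of ten, with a median of +2.5 kcal/mol; among those counted, this step lies inside that span. For a further step in this class, the reaction energy at ωB97M-V/def2-TZVP is estimated as the one at M06-2X/def2-TZVP plus 2.5 kcal/mol, allowing 0.9 kcal/mol, that span's farthest reach from its median; the margin tells how well the one level can stand in for the other in this class, not how accurate either is. Worked on this step, 9.2 kcal/mol plus 2.5 kcal/mol makes 11.7 kcal/mol; at ωB97M-V/def2-TZVP the calculation gives 12.0 kcal/mol, 0.3 kcal/mol away, inside the margin.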